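In the reactant `CC(C)/[CH:2]=[CH:6]/[CH2:3][SiH3:9]`, the silicon atom Si9 carries three hydrogens and sits on the methylene carbon C3. C3 is joined to the alkene carbon C6, which carries one hydrogen and is double-bonded to C2. C2 carries one hydrogen and an isopropyl group. The double bond between C2 and C6 is drawn trans, with the isopropyl group and C3 on opposite sides of it. The product `CC(C)[C@H:2]([CH:6]=[CH2:3])[SiH3:9]` is an isomer of the reactant. There Si9 sits on C2, which also bears the isopropyl group, its hydrogen and a vinyl group made up of C6 and C3. C3 is now the terminal methylene carbon of that vinyl group. As drawn, from left to right, this step is a 1,3-silyl shift of an allylsilane.

One bond forms and one breaks. Si9-C2 forms. Si9-C3 breaks. C3-C6 rises to a double bond, and C6-C2 drops to a single bond. The silyl group therefore moves between the two ends of the three-carbon unit C2, C6, C3. C6 is the middle atom of that unit in both structures, bonded to both ends and bearing its one hydrogen on each side of the reaction. The two ends are different as drawn. C3 bears two hydrogens in the reactant and keeps both in the product. C2 keeps its hydrogen and its isopropyl group, so the silicon arrives at the carbon that carries the branched group, directly bonded to the methine carbon of the isopropyl group. Si9 keeps its three hydrogens on both sides of the reaction. Neither structure contains a ring, and neither carries a formal charge. In the reactant C2 is an alkene carbon. In the product it bears four different groups, namely hydrogen, isopropyl, silyl and vinyl, which makes it a stereocentre, and the product is drawn as one enantiomer. The reactant, as drawn, has no stereocentre.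

How far a bond has come means the share that it has made of its change in Wiberg bond order between the path's two ends; energies are electronic, at B3LYP-D3(BJ)/def2-SVP, in the gas phase, counted from the minimum at the reactant end of the path. The step has a barrier of 51.0 kcal/mol and a reaction energy of +4.0 kcal/mol. The saddle point in numbers: Si9-C2 2.31 Å (bond order 0.27) and Si9-C3 2.32 Å (bond order 0.27). At the saddle point the two forming and breaking bonds have come 50% of their way on the mean; its class, 45 steps computed alike, has a median of 52%, with eight of ten from 50% to 54%: this step lies at the lower edge of that span, within a point of its end. Of these steps the half with a reaction energy of +4.2 kcal/mol or under has its saddle points at a median of 51%, the other half at 53%: in this class the bonds have come less far at the saddle points of the less uphill steps; this step is of the less uphill half. Beside two other classes computed alike, from the most downhill on, each with its median reaction energy and the median of how far the bonds have come at its saddle points: 208 steps of the kind a retro-Diels-Alder loss of dinitrogen from the bicyclic adduct of an azine and an alkene: -35.3 kcal/mol, 39%; 167 steps of the kind a loss of carbon dioxide from a beta-lactone ([2+2] cycloreversion to an alkene): -14.9 kcal/mol, 59%; this step's own class, 45 steps: +4.2 kcal/mol, 52%. In 0 of every 100 steps of this step's class the bond that stands in Si9-C2's place is further along at the saddle point than the one in Si9-C3's, in 100 the other way round; in 0 the two are level or no call can be made; in this step Si9-C3 is the further along. On a next step of this step's class allow for 2 points to either side of the class's median: eight of ten or more of its steps lie within that; less far the less uphill that next step is.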